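`CC(C)(C)[CH:6]=[C:3]=O.CC(C)=[C:2]=[O:5]`

A tert-butyl group and one hydrogen sit on C6, and two methyl groups sit on the carbon next to C2, in the two ketenes of `CC(C)(C)[CH:6]=[C:3]=O.CC(C)=[C:2]=[O:5]>>CC(C)=[C:2]1[C@@H:6](C(C)(C)C)[C:3](=O)[O:5]1`. As drawn, from left to right, this step is a [2+2] cycloaddition of two ketenes to a 4-alkylidene beta-lactone (the diketene type). In `CC(C)(C)[CH:6]=[C:3]=O`, C6 is double-bonded to C3, the central carbon of that ketene, and C3 carries a second double bond to its oxygen. In `CC(C)=[C:2]=[O:5]`, C2 holds the same central position: it is double-bonded to O5 on one side and to the carbon with the two methyl groups on the other. Each ketene offers a carbon-carbon double bond and a carbon-oxygen double bond at its central carbon. Two bonds form, and both run between the molecules. C6-C2 joins the carbon bearing the tert-butyl group to the central carbon of the dimethyl ketene. C3-O5 joins the central carbon of the tert-butyl ketene to the oxygen of the dimethyl ketene. Within the two ketenes, C6-C3 drops to a single bond and C2-O5 drops to a single bond. The double bond from C2 to the dimethyl-bearing carbon and the double bond from C3 to its oxygen stand on both sides of the arrow, and every atom of both ketenes is kept. The product `CC(C)=[C:2]1[C@@H:6](C(C)(C)C)[C:3](=O)[O:5]1` holds a new four-membered ring, in the sequence C2, C6, C3, O5. In it C2 bears the exocyclic double bond to the carbon with the two methyl groups, C6 bears the tert-butyl group and its hydrogen and is drawn as a stereocentre, C3 is the carbonyl carbon, and O5 bridges C3 and C2. Electronic energies in the gas phase, barriers from the separated molecules; both levels on geometries from B3LYP-D3(BJ)/def2-SVP. This step's barrier is 22.1 kcal/mol at B3LYP-D3(BJ)/def2-SVP and 24.0 kcal/mol at ωB97M-V/def2-TZVP: it moves by +1.9 kcal/mol. For that change the class's median is +2.4 kcal/mol over 266 steps computed alike; eight of ten lie between +0.7 kcal/mol and +3.4 kcal/mol; this step lies inside that span. The barrier at B3LYP-D3(BJ)/def2-SVP with the class's median added came within 1.7 kcal/mol of the barrier at ωB97M-V/def2-TZVP in eight of ten or more of these steps: allow for as much on a next step of the class. This step's own sum, 24.5 kcal/mol, misses its barrier at ωB97M-V/def2-TZVP by 0.5 kcal/mol: within the allowance.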